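Before asking for any number, look at the drawing: `[CH2:6]=[CH:1][CH:3]=[CH2:7].N#Cc1cccc([CH:2]=[O:5])c1>>N#Cc1cccc([C@@H:2]2[CH2:6][CH:1]=[CH:3][CH2:7][O:5]2)c1`. C6 and C7 are the two ends of a chain of four carbons. C2 and O5 are the carbon and the oxygen of an aldehyde group. C2 carries a hydrogen and a benzene ring, and that ring carries a cyano group meta to C2. In this hydrogen member, C6 and C7 are both plain methylene ends.

Which bonds have to change? Two bonds form, C6-C2 and C7-O5, and the reacting atoms make a ring of six atoms at the transition state. C1-C3 rises to a double bond. C6-C1 drops to a single bond, C3-C7 drops to a single bond, and C2-O5 drops to a single bond.

What differs from member to member? The partner stays the same aldehyde throughout, `N#Cc1cccc([CH:2]=[O:5])c1`, and C6 stays a methylene end. Only the group on C7 varies, and C7 is itself a reacting atom, the one that has to take up O5. Sorted by the atom bound to C7, the members make a pair with a halogen, the fluoro member `C=C/C=C/F` and the bromo member `C=C/C=C/Br`. A second pair has carbon there, the methyl member `C=C/C=C/C` and the trifluoromethyl member `C=C/C=C/C(F)(F)F`. Oxygen stands there in the methoxy member `C=C/C=C/OC`, and sulfur in the methylthio member `C=C/C=C/SC`.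

What should such a group do to the barrier? The forecaster reasoned that positive charge would build at C7 as the carbon-carbon bond formed. It reasoned that the barrier would depend on how high the donor orbital of the diene lay and how well C7 could carry that charge. The forecaster expected that the methylthio group would lower the barrier most, through a high-lying lone pair. The methoxy group should do the same less strongly. The methyl group should sit below the hydrogen member as a weak donor. The forecaster judged that the bromo group would come slightly below the hydrogen member and that the fluoro group would come just above it. The forecaster thought that inductive withdrawal should outweigh donation in the fluoro group. The trifluoromethyl group should withdraw strongly and should therefore have the highest barrier.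

Before any figure can be weighed, its terms must be fixed: unless the sentence names something else, read every energy as electronic energy at ωB97M-V/def2-TZVP on geometries from B3LYP-D3(BJ)/def2-SVP in the gas phase and every barrier as measured from the separated molecules. The members are compared by their exo transition states, and the endo ones are left out. How high are the barriers, then? The blind forecast that the barriers would rise in the order the methylthio member, the methoxy member, the methyl member, the bromo member, the hydrogen member, the fluoro member and the trifluoromethyl member does not hold: in rising order of the barrier in electronic energy above the separated molecules at ωB97M-V/def2-TZVP//B3LYP-D3(BJ)/def2-SVP in the gas phase: the methoxy member, 19.1 kcal/mol; the methylthio member, 20.2 kcal/mol; the fluoro member, 22.6 kcal/mol, and the methyl member, 22.6 kcal/mol, about the same; the bromo member, 25.6 kcal/mol, and the hydrogen member, 25.9 kcal/mol, about the same; the trifluoromethyl member, 27.8 kcal/mol.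

How wide is that spread, and does it hang on the energy method? The members span a range of 8.7 kcal/mol between the lowest and the highest value of the barrier in electronic energy above the separated molecules at ωB97M-V/def2-TZVP//B3LYP-D3(BJ)/def2-SVP in the gas phase in the series. Beside it stands a range of 6.8 kcal/mol between the lowest and the highest value of the barrier in electronic energy above the separated molecules at B3LYP-D3(BJ)/def2-SVP in the gas phase in the series.

A barrier on its own names no companion, and each candidate has to be tested separately. The first candidate is the reaction energy. In rising order of the reaction energy in electronic energy between the separate, relaxed molecules of the two sides at ωB97M-V/def2-TZVP//B3LYP-D3(BJ)/def2-SVP in the gas phase: the fluoro member, -34.2 kcal/mol; the bromo member, -30.7 kcal/mol; the methoxy member, -29.6 kcal/mol; the methylthio member, -28.3 kcal/mol; the methyl member, -25.9 kcal/mol, and the trifluoromethyl member, -25.7 kcal/mol, and the hydrogen member, -25.6 kcal/mol, about the same. Does the reaction energy go along with the barrier here?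

Among the seven members, in eleven of the sixteen pairs that differ in both, the lower barrier in electronic energy above the separated molecules at ωB97M-V/def2-TZVP//B3LYP-D3(BJ)/def2-SVP in the gas phase goes with the lower reaction energy between the separate, relaxed molecules of the two sides, in the other five with the higher: the two do not go one way together; in three further pairs the barrier differs though the reaction energy does not.

The second candidate lies in the geometry: how long are the two forming bonds at the saddle point? Start with the methoxy and methylthio groups, where the optimised structures have C6-C2 at 2.01 Å and C7-O5 at 2.07 Å at the transition state of the methoxy member, and C6-C2 at 1.96 Å and C7-O5 at 2.14 Å at the transition state of the methylthio member. Two other saddle points carry C6-C2 at 2.08 Å and C7-O5 at 2.00 Å at the transition state of the methyl member, and C6-C2 at 2.11 Å and C7-O5 at 1.97 Å at the transition state of the fluoro member. Three more complete the set: C6-C2 at 2.06 Å and C7-O5 at 1.98 Å at the transition state of the bromo member; C6-C2 at 2.12 Å and C7-O5 at 1.96 Å at the transition state of the hydrogen member; C6-C2 at 2.13 Å and C7-O5 at 1.93 Å at the transition state of the trifluoromethyl member. Each of the two new bonds has to be asked about on its own. Does the C6-C2 distance at the transition state go along with the barrier?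

Among the seven members, in thirteen of the fifteen pairs that differ in both, the lower barrier in electronic energy above the separated molecules at ωB97M-V/def2-TZVP//B3LYP-D3(BJ)/def2-SVP in the gas phase goes with the shorter C6-C2 distance at the transition state, in the other two with the longer; in four further pairs the barrier differs though that distance does not.

And the C7-O5 distance at the transition state?

Among the seven members, in fourteen of the fifteen pairs that differ in both, the lower barrier in electronic energy above the separated molecules at ωB97M-V/def2-TZVP//B3LYP-D3(BJ)/def2-SVP in the gas phase goes with the longer C7-O5 distance at the transition state, in the other one with the shorter; in four further pairs the barrier differs though that distance does not.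

Distances are one measure; for a second one, the bond orders are of Wiberg's kind, in the IAO basis, at B3LYP-D3(BJ)/def2-SVP. Is the balance between the two new bonds the same from group to group? Take the hydrogen member again. C6-C2 stands at 44% of its change in bond order at the transition state of the hydrogen member, and C7-O5 stands at 42% of its change in bond order. C6-C2 and C7-O5 are about equally far along at the transition state of the hydrogen member.

Now put sulfur on C7. C6-C2 stands at 54% of its change in bond order at the transition state of the methylthio member, and C7-O5 stands at 28% of its change in bond order. At the transition state of the methylthio member, C6-C2 is further along than C7-O5.

Put oxygen there. C6-C2 stands at 51% of its change in bond order at the transition state of the methoxy member, and C7-O5 stands at 31% of its change in bond order. At the transition state of the methoxy member, C6-C2 is further along than C7-O5.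

One more case to check is the trifluoromethyl group on C7. C6-C2 stands at 44% of its change in bond order at the transition state of the trifluoromethyl member, and C7-O5 stands at 43% of its change in bond order. C6-C2 and C7-O5 are about equally far along at the transition state of the trifluoromethyl member.

One question remains: where on the path does a saddle point lie? The transition state of the fluoro member is early, while the transition state of the methoxy member is central.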